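Read the drawing first: `C=C/[CH:9]=[N+:8](\C)[CH2-:1].C[C:6](CC#N)=[CH2:5]>>C=C[C@@H:9]1[N:8](C)[CH2:1][CH2:5][C@:6]1(C)CC#N`. The alkene `[CH2:5]=[C:6](C)CC#N` has a bare methylene end at C5, while C6 carries a methyl group and a cyanomethyl group. The ylide has a bare methylene end at C1, a methyl group on N8 and one substituent on C9. In `C=C/[CH:9]=[N+:8](/[CH2-:1])C` that substituent is the vinyl group, and in `[CH2-:1]/[N+:8](C)=[CH:9]/CC` it is the ethyl group. Everything else in the two reactions is the same. C9-C6 forms and C1-C5 forms, so a five-membered ring closes. The one change sits directly on C9, an atom that gains a bond.

The forecaster reasoned that a vinyl group on C9 would extend the conjugation of the ylide and make it a better donor toward the alkene. It expected C9 to carry radical-like character at the transition state, and a vinyl group should stabilise that character better than an ethyl group would. The forecaster thought the flat vinyl group would ask for less room near the quaternary C6 than the ethyl group. It expected the conjugation already present in the starting ylide to offset part of that gain. The forecaster concluded that the vinyl member would have the lower barrier by a definite gap.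

The setting, unless another is named: electronic energy, ωB97M-V/def2-TZVP//B3LYP-D3(BJ)/def2-SVP, the gas phase, with a barrier measured from the separated molecules. The blind forecast that the vinyl member would have the lower barrier does not hold: the barrier in electronic energy above the separated molecules at ωB97M-V/def2-TZVP//B3LYP-D3(BJ)/def2-SVP in the gas phase for the vinyl member, -2.9 kcal/mol, is higher than that for the ethyl member, -4.8 kcal/mol. On the size of the gap, the blind forecast of 2.0 kcal/mol for the gap by which the vinyl member would lie below the other, both barriers taken in electronic energy above the separated molecules at ωB97M-V/def2-TZVP//B3LYP-D3(BJ)/def2-SVP in the gas phase, came out 3.9 kcal/mol too large. In the calculation, the barrier in electronic energy above the separated molecules at ωB97M-V/def2-TZVP//B3LYP-D3(BJ)/def2-SVP in the gas phase of the ethyl member lies 1.9 kcal/mol below that of the vinyl member.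

Now to each transition state. The group stands on C9. The bond to ask about next is C9-C6. C9-C6 at the transition state of the vinyl member, 2.64 Å, and that bond at the transition state of the ethyl member, 2.61 Å, are about the same. The other new bond closes at the opposite end of the ylide, between C1 and C5. C1-C5 at the transition state of the vinyl member, 2.25 Å, is shorter than that bond at the transition state of the ethyl member, 2.46 Å. Each member also has its own pair of new bonds to set against each other. C9-C6 at the transition state of the vinyl member, 2.64 Å, is longer than C1-C5, 2.25 Å, and C9-C6 at the transition state of the ethyl member, 2.61 Å, is longer than C1-C5, 2.46 Å.

Distances are one measure, and bond orders are another. Bond orders are Wiberg bond orders in the IAO basis, at B3LYP-D3(BJ)/def2-SVP. By that measure, C1-C5 and C9-C6 are about equally far along at the transition state of the ethyl member. With the two members side by side, the mean share of their change in bond order that the two forming bonds have made at the transition state of the vinyl member, 26%, is larger than that at the transition state of the ethyl member, 19%. As for where on the path each saddle point lies, the transition state is early in both members. How evenly the two bonds change is the next question, and the synchronicity at the transition state of the ethyl member, 0.89, is larger than that at the transition state of the vinyl member, 0.74.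

The step ends at the pyrrolidine product in both cases, and there the reaction energy in electronic energy between the separate, relaxed molecules of the two sides at ωB97M-V/def2-TZVP//B3LYP-D3(BJ)/def2-SVP in the gas phase for the ethyl member, -77.4 kcal/mol, is lower than that for the vinyl member, -70.4 kcal/mol. One further pair of barriers belongs here: the barrier in electronic energy above the separated molecules at B3LYP-D3(BJ)/def2-SVP in the gas phase for the vinyl member, -7.2 kcal/mol, is higher than that for the ethyl member, -8.4 kcal/mol.

Does the barrier go along with the C1-C5 distance at the transition state in this pair?

In this pair the lower barrier in electronic energy above the separated molecules at ωB97M-V/def2-TZVP//B3LYP-D3(BJ)/def2-SVP in the gas phase goes with the longer C1-C5 distance at the transition state.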